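In `[N-:6]=[N+:8]=[N:9]c1cccc(F)c1` the azide chain runs N9, N8, N6: N9 carries the aryl ring with its fluorine, N8 is the central nitrogen with the formal positive charge, and N6 is the free terminal nitrogen with the formal negative charge. In `C[C:3]#[C:2]Br` the triple bond joins C2, which carries the bromine, to C3, which carries the methyl group. The two alkyne carbons bear different groups, so the azide can join them in two ways. Each way closes a five-membered ring of three nitrogens and two carbons.

On the path with the bromo-bearing carbon at terminal nitrogen, N9-C3 and N6-C2 form. The product is `C[c:3]1[c:2](Br)[n:6][n:8][n:9]1-c1cccc(F)c1`, with the methyl-bearing ring carbon next to the aryl-bearing nitrogen. On the path with the bromo-bearing carbon at substituted nitrogen, N9-C2 and N6-C3 form. The product is `Cc1nnn(-c2cccc(F)c2)c1Br`, with the bromine-bearing ring carbon next to the aryl-bearing nitrogen. Both paths start from the same two molecules, and they part over which alkyne carbon meets which end of the azide.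

The forecaster mistook N6 for the nucleophilic end of the azide and N9 for its electrophilic end, whereas in an azide the substituted nitrogen is the nucleophilic end and the terminal nitrogen the electrophilic one. The forecaster thought that the ring fluorine would sharpen this supposed polarization. The forecaster argued that C3 would be the electron-poor alkyne carbon, since negative charge developing beside bromine should be stabilized. The methyl group on C3 should oppose this only weakly. On that mistaken view of the azide, electronic matching should then pair N6 with C3 and N9 with C2. The forecaster judged that bromine beside the aryl group would carry a penalty. The forecaster reasoned that the aryl ring could twist and keep that penalty small. The forecaster expected that the electronic preference would outweigh the penalty. The forecaster expected that the path forming N9-C2 and N6-C3 would have the lower barrier.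

What follows is electronic energy at ωB97M-V/def2-TZVP on geometries from B3LYP-D3(BJ)/def2-SVP in the gas phase wherever nothing else is named, with each barrier counted from the separated molecules. The blind forecast that the bromo-bearing carbon at substituted nitrogen path would have the lower barrier does not hold: the barrier in electronic energy above the separated molecules at ωB97M-V/def2-TZVP//B3LYP-D3(BJ)/def2-SVP in the gas phase on the bromo-bearing carbon at terminal nitrogen path, 21.6 kcal/mol, and that on the bromo-bearing carbon at substituted nitrogen path, 21.5 kcal/mol, are about the same.

Each transition state comes next, read through its two forming bonds. Bond orders are Wiberg bond orders in the IAO basis, at B3LYP-D3(BJ)/def2-SVP. Take the path that joins N6 to the bromo-bearing carbon. N6-C2 at the transition state of the bromo-bearing carbon at terminal nitrogen path, 2.14 Å, is shorter than N9-C3, 2.29 Å. At the transition state of the bromo-bearing carbon at terminal nitrogen path, N6-C2 and N9-C3 are about equally far along. The other path joins N6 to the methyl-bearing carbon. N6-C3 at the transition state of the bromo-bearing carbon at substituted nitrogen path, 2.15 Å, is shorter than N9-C2, 2.26 Å. At the transition state of the bromo-bearing carbon at substituted nitrogen path, N6-C3 and N9-C2 are about equally far along.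

The gap between the two saddle points is the next question. The barrier in electronic energy above the separated molecules at ωB97M-V/def2-TZVP//B3LYP-D3(BJ)/def2-SVP in the gas phase of the bromo-bearing carbon at substituted nitrogen path and that of the bromo-bearing carbon at terminal nitrogen path lie 0.1 kcal/mol apart, which counts as about the same. The bromo-bearing carbon at substituted nitrogen path and the bromo-bearing carbon at terminal nitrogen path lie too close to name a winner. As for the position of the saddle point along each path, the transition state is early in both paths. The two paths are about the same in the mean share of their change in bond order that the two forming bonds have made and the synchronicity, all at the transition state.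

The two products differ in where the bromine and the methyl group stand on the ring. The reaction energy in electronic energy between the separate, relaxed molecules of the two sides at ωB97M-V/def2-TZVP//B3LYP-D3(BJ)/def2-SVP in the gas phase on the bromo-bearing carbon at substituted nitrogen path, -71.7 kcal/mol, is higher than that on the bromo-bearing carbon at terminal nitrogen path, -73.8 kcal/mol. One more pair of barriers remains, from the geometry optimisations themselves. The barrier in electronic energy above the separated molecules at B3LYP-D3(BJ)/def2-SVP in the gas phase on the bromo-bearing carbon at terminal nitrogen path, 16.2 kcal/mol, and that on the bromo-bearing carbon at substituted nitrogen path, 15.6 kcal/mol, are about the same.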